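A sceptic starts with what the drawing can vouch for: `[CH:1]#[N+:9][NH-:4].Clc1ccccc1C[C:3]#[CH:2]>>Clc1ccccc1C[c:3]1[cH:1][n:9][nH:4][cH:2]1`. On the left stands a chain of three heavy atoms. C1 carries one hydrogen and a triple bond to N9, N9 bears the formal positive charge, and N4 carries one hydrogen and the formal negative charge. In the other molecule, C2 is the terminal alkyne carbon with its hydrogen. C3 carries the methylene group, and that group leads to a benzene ring with a chlorine on the neighbouring ring carbon.

Which bonds have to form? The drawing names two: C1-C3 forms and N4-C2 forms. The product holds a ring of five atoms, C3, C1, N9, N4 and C2, with the methylene group on C3 and the hydrogen on N4. As drawn, from left to right, this step is a 1,3-dipolar cycloaddition of a nitrile imine to an alkyne.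

What has to be known next? The saddle point and the minima on both sides were optimised at B3LYP-D3(BJ)/def2-SVP, and each other level is a single point on those structures. How high is the saddle point, and how much of that height belongs to the level? Here the level is B3LYP-D3(BJ)/def2-SVP in the gas phase, energies are told in electronic energy and a barrier is measured from the separated molecules, save where something else is named.

The calculation has a barrier that comes to 6.0 kcal/mol in electronic energy above the separated molecules at B3LYP-D3(BJ)/def2-SVP in the gas phase. A careful reader asks what each single point brings for this saddle point. The first of them brings a barrier that comes to 7.2 kcal/mol in electronic energy above the separated molecules at M06-2X/6-31G(d)//B3LYP-D3(BJ)/def2-SVP in the gas phase. Next in line comes a barrier that comes to 5.3 kcal/mol in electronic energy above the separated molecules at PBE0-D3(BJ)/def2-SVP//B3LYP-D3(BJ)/def2-SVP in the gas phase. Beside it stands a barrier that comes to 7.0 kcal/mol in electronic energy above the separated molecules at PBE0-D3(BJ)/def2-TZVP//B3LYP-D3(BJ)/def2-SVP in the gas phase. The remaining pair of levels gives a barrier that comes to 9.0 kcal/mol in electronic energy above the separated molecules at ωB97M-V/def2-TZVP//B3LYP-D3(BJ)/def2-SVP in the gas phase and a barrier that comes to 9.0 kcal/mol in electronic energy above the separated molecules at ωB97X-D/6-311+G(d,p)//B3LYP-D3(BJ)/def2-SVP in the gas phase.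

What separates the two sides of the step? The starting level yields a -109.4 kcal/mol reaction energy in electronic energy between the separate, relaxed molecules of the two sides at B3LYP-D3(BJ)/def2-SVP in the gas phase. The single points, in the same order, bring a -114.3 kcal/mol reaction energy in electronic energy between the separate, relaxed molecules of the two sides at M06-2X/6-31G(d)//B3LYP-D3(BJ)/def2-SVP in the gas phase and a -120.2 kcal/mol reaction energy in electronic energy between the separate, relaxed molecules of the two sides at PBE0-D3(BJ)/def2-SVP//B3LYP-D3(BJ)/def2-SVP in the gas phase. Then come a -112.8 kcal/mol reaction energy in electronic energy between the separate, relaxed molecules of the two sides at PBE0-D3(BJ)/def2-TZVP//B3LYP-D3(BJ)/def2-SVP in the gas phase and a -109.6 kcal/mol reaction energy in electronic energy between the separate, relaxed molecules of the two sides at ωB97M-V/def2-TZVP//B3LYP-D3(BJ)/def2-SVP in the gas phase. The closing entry is a -111.1 kcal/mol reaction energy in electronic energy between the separate, relaxed molecules of the two sides at ωB97X-D/6-311+G(d,p)//B3LYP-D3(BJ)/def2-SVP in the gas phase.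

Anyone quoting one barrier for this step has to ask how far it stands from the others, so each level is now set against the starting level. Take them in turn. For the first single point, going from B3LYP-D3(BJ)/def2-SVP to M06-2X/6-31G(d)//B3LYP-D3(BJ)/def2-SVP, in electronic energy in the gas phase, raises the barrier, counted from the separated molecules, by 1.2 kcal/mol. For the next, going from B3LYP-D3(BJ)/def2-SVP to PBE0-D3(BJ)/def2-SVP//B3LYP-D3(BJ)/def2-SVP, in electronic energy in the gas phase, moves the barrier, counted from the separated molecules, by 0.7 kcal/mol: the two values count as about the same. Its neighbour comes in as well: going from B3LYP-D3(BJ)/def2-SVP to PBE0-D3(BJ)/def2-TZVP//B3LYP-D3(BJ)/def2-SVP, in electronic energy in the gas phase, moves the barrier, counted from the separated molecules, by 1.0 kcal/mol: the two values count as about the same. Then, going from B3LYP-D3(BJ)/def2-SVP to ωB97M-V/def2-TZVP//B3LYP-D3(BJ)/def2-SVP, in electronic energy in the gas phase, raises the barrier, counted from the separated molecules, by 3.0 kcal/mol. And for the closing level, going from B3LYP-D3(BJ)/def2-SVP to ωB97X-D/6-311+G(d,p)//B3LYP-D3(BJ)/def2-SVP, in electronic energy in the gas phase, raises the barrier, counted from the separated molecules, by 3.0 kcal/mol.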